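Which bonds change in this step, and what does its barrier tell me about a next step of the same kind?

Let us begin with the groups on the reacting atoms, and for that we need the reaction as drawn: `CC(=O)Oc1ccc([C:10]2=[CH:7][C:3](=[O:1])[C:4](=[O:8])[O:6]2)cc1>>CC(=O)Oc1ccc([C:10]([CH:7]=[C:3]=[O:1])=[O:6])cc1.[C-:4]#[O+:8]`. As drawn, from left to right, this step is a loss of carbon monoxide from a furan-2,3-dione to an alpha-oxoketene.

The reactant holds a five-membered ring with one oxygen atom in it, and that ring carries a benzene ring as a substituent. Take the ring atoms in turn. C10 carries the benzene ring, and the para position of that benzene ring carries an acetoxy group, joined through its ester oxygen. C7 is double-bonded to C10 and carries one hydrogen. C3 comes next, with O1 as its carbonyl oxygen. C4 carries O8, also as a carbonyl oxygen, and is joined to the ring oxygen O6, which closes the ring back to C10. C3 and C4 are therefore two adjacent carbonyl carbons, and C4 with O6 is the carbonyl end of a cyclic ester.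

Now the changes. Two bonds break, O6-C4 and C4-C3, and both are bonds of C4. C4 and O8 leave as a molecule of their own, and C4-O8 rises to a triple bond. The rest is an open chain. O6 stays on C10, O6-C10 rises to a double bond, and C10 is now a ketone carbon bearing the benzene ring. C7-C10 drops to a single bond. C3-C7 rises to a double bond, and C3 now bears two double bonds, one to C7 and one to O1, which is drawn double on both sides of the arrow.

On geometries from B3LYP-D3(BJ)/def2-SVP throughout: electronic energies in the gas phase, with barriers from the reactant at its lowest located minimum. At B3LYP/def2-SVP this step's barrier is 28.8 kcal/mol, at B3LYP-D3(BJ)/def2-SVP 28.5 kcal/mol: a move by -0.3 kcal/mol. That move has a median of -0.5 kcal/mol in its class (219 steps computed alike) and runs from -1.0 kcal/mol to -0.2 kcal/mol in eight of ten: this step lies inside that span. Between B3LYP/def2-SVP and B3LYP-D3(BJ)/def2-SVP the class's median move is small, -0.5 kcal/mol: on a next step of this class computed alike it is the allowance that counts: 0.5 kcal/mol around the barrier at B3LYP/def2-SVP with the median added, as in eight of ten or more of these steps. For this step too the sum came within the allowance: 28.3 kcal/mol, 0.2 kcal/mol from its barrier at B3LYP-D3(BJ)/def2-SVP.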